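Student: How high is the barrier when `CC(OCN)=C(N)N` gives off dihydrogen and closes an oxygen-containing ring, and what does the transition state look like?

Tutor: Let us begin where a forecaster began who saw nothing but the drawn structures. The forecaster pictured one hydrogen leaving nitrogen and one leaving carbon as a pair while the ring closes in the same motion. It reasoned that two bonds to hydrogen would have to be given up to a large degree before the new bond between the hydrogens could pay anything back. It thought that the reacting atoms would be forced into an awkward arrangement of many centres. The forecaster judged that the amino groups would help a little, but it thought that this help would not rescue the step from a high barrier. The barrier was therefore expected in the range that the forecaster thought usual for thermal loss of dihydrogen. The forecaster argued further that the product should lie above the reactant, since a small ring would be made and conjugation would be lost. From that it inferred a late transition state that would look like the product. The new carbon-carbon bond was expected to be advanced yet still open at that point, and the bond from nitrogen to hydrogen was expected to be stretched substantially.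

Now the structures themselves, with labels: `C[C:2](O[CH2:9]N)=[C:8](N)[NH2:1]>>[H]/[N:1]=[C:8](\N)[C:2]1(C)O[CH:9]1N.[H][H]`. In the reactant, C9 is joined to C2 only through the oxygen atom. C9 carries an amino group and the hydrogen H9. C2 carries a methyl group and is doubly bonded to C8, which bears two amino groups, one of them N1 with its hydrogen H1. In the product, C9-C2 forms, so a ring of three atoms closes, made of C2, the oxygen and C9. C9-H9 breaks and N1-H1 breaks, and H1-H9 forms as the bond of the departing molecule. C2-C8 drops to a single bond and C8-N1 rises to a double bond. At the saddle point the reacting atoms make up a ring of six.

What does the optimised saddle point look like? Take the ring-closing bond to start with. The calculation places C9-C2 at 1.88 Å at the transition state, against C9-C2 at 1.49 Å at the product end of the path. For this distance, the blind forecast of 2.05 Å for C9-C2 at the transition state is 0.17 Å longer than the calculated value.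

Next comes the bond from nitrogen to hydrogen. The path starts with N1-H1 at 1.01 Å at the reactant end of the path, and the saddle point has N1-H1 at 1.15 Å at the transition state. The forecast of 1.35 Å for N1-H1 is 0.20 Å longer than the calculated value.

The two remaining distances complete the geometry. The optimised structure has C9-H9 at 1.81 Å and H1-H9 at 1.26 Å. The structure carries a single imaginary frequency of 1271i cm-1. Within that mode, H1-H9 makes up 52% of the stretching of the four forming and breaking bonds in the imaginary mode, and C9-H9 makes up 35% of the stretching of the four forming and breaking bonds in the imaginary mode.

How far has each bond come? A word on the measure is needed here: bond orders are Wiberg bond orders in the IAO basis and charges are IAO charges, at B3LYP-D3(BJ)/def2-SVP. By this measure, C9-H9 stands at 60% of its change in bond order at the transition state, and C9-C2 stands at 40% of its change in bond order. For the other pair, N1-H1 stands at 31% of its change in bond order, and H1-H9 stands at 29% of its change in bond order. Over all of them, the four forming and breaking bonds have made 40% of their change in bond order on average. On the place of the saddle point along the path, the blind forecast that the transition state would be late does not hold: the saddle point is early.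

The hydrogen that leaves carbon can be followed by its charge as well. The computed charges are 0.11 e on H9 at the reactant end of the path and -0.28 e on H9 at the transition state. Its partner from nitrogen has 0.25 e on H1 at the reactant end of the path and 0.18 e on H1 at the transition state.

That leaves your question about the height. The convention for the energies comes before any of them: the level is ωB97M-V/def2-TZVP//B3LYP-D3(BJ)/def2-SVP in the gas phase and the energies are given in electronic energy, unless something else is named; a barrier is counted from the minimum at the reactant end of the path. Between the two ends, the calculation finds a 22.4 kcal/mol reaction energy in electronic energy between the minima at the two ends of the path at ωB97M-V/def2-TZVP//B3LYP-D3(BJ)/def2-SVP in the gas phase. The geometry level itself yields a barrier of 88.5 kcal/mol in electronic energy above the minimum at the reactant end of the path at B3LYP-D3(BJ)/def2-SVP in the gas phase. A second functional on the same geometries returns a barrier of 94.3 kcal/mol in electronic energy above the minimum at the reactant end of the path at M06-2X/def2-TZVP//B3LYP-D3(BJ)/def2-SVP in the gas phase. The climb to the saddle point comes out as a barrier of 93.7 kcal/mol in electronic energy above the minimum at the reactant end of the path at ωB97M-V/def2-TZVP//B3LYP-D3(BJ)/def2-SVP in the gas phase. Set beside this value, the blind forecast of 75.0 kcal/mol for the barrier in electronic energy above the minimum at the reactant end of the path at ωB97M-V/def2-TZVP//B3LYP-D3(BJ)/def2-SVP in the gas phase lies 18.7 kcal/mol under the calculated value.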